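Exam question: describe what happens along the path of the step `COC(=O)[C:9](C)=[N+:2]=[N-:4].C[C:1]#[C:3]c1ccoc1>>COC(=O)[C@@:9]1(C)[N:2]=[N:4][C:1](C)=[C:3]1c1ccoc1`.

Answer. Start with the structures. In `COC(=O)[C:9](C)=[N+:2]=[N-:4]` the carbon C9 carries a methyl group and an ester group, and it is joined to N2, which is joined to the terminal N4; N2 has a formal positive charge and N4 a formal negative charge. In `C[C:1]#[C:3]c1ccoc1` the carbons C1 and C3 are joined by a triple bond; C1 carries a methyl group and C3 carries the furan ring. The product `COC(=O)[C@@:9]1(C)[N:2]=[N:4][C:1](C)=[C:3]1c1ccoc1` has no formal charges. It holds a ring of five atoms: C9, N2, N4, C1 and C3. In that ring C9 has four single bonds, to the methyl carbon, the ester carbon, N2 and C3, and C1 is bonded to N4 and to its methyl group. Two bonds form: C9-C3 closes one side of the ring and N4-C1 the other. C9-N2 drops to a single bond. C3-C1 is triple in the alkyne and double in the ring, and N2-N4 is drawn double on both sides. No bond of the furan ring and no bond of the ester group is among those that change as drawn.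

As drawn, from left to right, this step is a 1,3-dipolar cycloaddition of a diazo compound to an alkyne.

For the path, unless the sentence names something else, read every energy as electronic energy at B3LYP-D3(BJ)/def2-SVP in the gas phase and every barrier as measured from the complex of the two partners. The bond orders are of Wiberg's kind, in the IAO basis.

The atoms to watch are C9 and C3 on one side of the ring, N4 and C1 on the other. In the calculation, 2% of the way along the stretch of the path in which the bonds change, the electronic energy at B3LYP-D3(BJ)/def2-SVP in the gas phase lies 17.1 kcal/mol above the complex of the two partners; C9-C3 measures 2.67 Å (bond order 0.05), N4-C1 measures 2.49 Å (0.07).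

Where does the transition state lie? The transition state lies at 34% of the stretch of the path in which the bonds change.

How high does it stand? The calculation gives a 25.7 kcal/mol barrier in electronic energy above the complex of the two partners at B3LYP-D3(BJ)/def2-SVP in the gas phase, next to a 27.1 kcal/mol barrier in electronic energy above the complex of the two partners at ωB97M-V/def2-TZVP//B3LYP-D3(BJ)/def2-SVP in the gas phase.

How far have the forming bonds come there? The two forming bonds have made 28% of their change in bond order at the transition state, on average: by that measure (under 40% early, over 60% late) it is early; where it lies on the way, in per cent of the stretch, is another measure. Along the path the bonds change in one stage.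

Beyond the transition state, look again at C9-C3 and N4-C1. In the calculation, 74% of the way along the stretch of the path in which the bonds change, the electronic energy at B3LYP-D3(BJ)/def2-SVP in the gas phase lies 0.5 kcal/mol above the complex of the two partners; C9-C3 measures 1.87 Å (bond order 0.74), N4-C1 measures 1.69 Å (0.85).

The point at 74% of that stretch is not the path's end: its energy stands 38.0 kcal/mol above the minimum at the product end of the path. The step has a reaction energy that comes to -37.5 kcal/mol in electronic energy between the minima at the two ends of the path at B3LYP-D3(BJ)/def2-SVP in the gas phase.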